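In `CC[N:2]=[N+:3]=[N-:5].C[C:7]1=[CH:6]C1>>CC[N:2]1[N:3]=[N:5][C@:7]2(C)C[C@H:6]12`, an ethyl group sits on N2 at one end of the azide, and a methyl group sits on C7 at one end of the alkene. As drawn, from left to right, this step is a 1,3-dipolar cycloaddition of an azide to an alkene.

The azide is ethyl azide, a chain of three nitrogen atoms. N2 bears the ethyl group and is double-bonded to N3, the central atom, which carries a formal positive charge. N5, at the open end of the chain, bears no substituent and carries a formal negative charge. The alkene is methylcyclopropene, a ring of three carbon atoms in which C6-C7 is the double bond and an unlabelled methylene carbon closes the ring. C7 bears the methyl group and no hydrogen, while C6 bears one hydrogen. The step pairs the ends of the two molecules in one particular way: the nitrogen with the ethyl group meets the carbon with the hydrogen, and the bare nitrogen end meets the carbon with the methyl group. Two bonds form, N2-C6 and N5-C7. C6-C7 drops to a single bond, and N2-N3 drops to a single bond. At the transition state, the reacting atoms N2, N3, N5, C7 and C6 form a ring of five atoms.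

The product has a new five-membered ring of three nitrogen atoms and two carbon atoms, fused to the three-membered carbon ring along C6-C7, and it carries no formal charges. N2 now bears the ethyl group, N3 and C6. C7 now bears N5, the methyl group, the methylene carbon and C6, and both ring-fusion carbons are drawn as stereocentres.

On geometries from B3LYP-D3(BJ)/def2-SVP throughout: electronic energies in the gas phase, with barriers from the separated molecules. The barrier of this step: 16.8 kcal/mol at B3LYP/def2-SVP; 10.5 kcal/mol at B3LYP-D3(BJ)/def2-SVP; the move, -6.3 kcal/mol. The class's own record, 443 steps computed alike: a median move of -7.8 kcal/mol, eight of ten from -9.4 kcal/mol to -6.3 kcal/mol: this step lies at the upper edge of that span. The barrier at B3LYP/def2-SVP with the class's median added came within 1.6 kcal/mol of the barrier at B3LYP-D3(BJ)/def2-SVP in eight of ten or more of these steps: allow for as much on a next step of the class. On this step itself 16.8 kcal/mol with the median added gives 9.0 kcal/mol, 1.5 kcal/mol from the 10.5 kcal/mol at B3LYP-D3(BJ)/def2-SVP: within that allowance.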